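The bonds that have to be made and broken carry their atom labels in `[CH3:5][OH:1].COC(=O)c1ccc(/[CH:4]=[N:3]/C)cc1>>[CH2:5]=[O:1].COC(=O)c1ccc([CH2:4][NH:3]C)cc1`. As drawn, from left to right, this step is an uncatalysed transfer of two hydrogens from an alcohol to an imine. The alcohol is methanol, `[CH3:5][OH:1]`: its carbon C5 bears three hydrogens, among them H5, and its oxygen O1 bears H1. The imine is `C/[N:3]=[CH:4]/c1ccc(C(=O)OC)cc1`. Its carbon C4 bears one hydrogen and a benzene ring, and its nitrogen N3 bears a methyl group. The ring carries a methyl ester group on the carbon opposite the one that bears C4. Two bonds form and two break. H5 passes from C5 to C4: H5-C5 breaks and H5-C4 forms. H1 passes from O1 to N3: O1-H1 breaks and H1-N3 forms. Both hydrogens leave the one molecule, one from its carbon and one from its oxygen, and they arrive at the two atoms of the carbon-nitrogen double bond of the other. C5-O1 rises to a double bond, and methanol becomes formaldehyde, `[CH2:5]=[O:1]`, in which C5 bears two hydrogens. C4-N3 drops to a single bond. C4 becomes a methylene carbon between the ring and N3, and N3 bears the former H1, the methyl group and C4 in the amine `CNCc1ccc(C(=O)OC)cc1`. All four species are drawn with no formal charge. As its zero a barrier has the separated molecules; nothing was optimised in a solvent model: the gas-phase geometries are kept, and the energy in such a model is computed on them as they are; the level is B3LYP-D3(BJ)/def2-SVP throughout, and the kind of energy is electronic. This step has a barrier of 21.1 kcal/mol in the gas phase and one of 21.6 kcal/mol in a conductor-like polarizable continuum model of toluene: the change of medium shifts the barrier by +0.5 kcal/mol. Among the steps counted for the class, 167 in all, the shifts centre on a median of +0.8 kcal/mol, with eight of ten inside +0.4 kcal/mol to +1.1 kcal/mol; this step, itself counted, lies within that span. If a further step of this class is in question, the estimate of the barrier in the conductor-like model of toluene is the value in the gas phase plus 0.8 kcal/mol; the margin that goes with the estimate is 0.4 kcal/mol, the farthest that the span runs from its median; what the margin covers is the shift's spread among the counted steps, not a model's error. Taking this step as the case, 21.1 kcal/mol plus 0.8 kcal/mol is 21.9 kcal/mol; computed in the conductor-like model of toluene, the barrier is 21.6 kcal/mol; the gap, 0.3 kcal/mol, lies inside the margin; had nothing been added, 0.5 kcal/mol would lie between the two. B3LYP-D3(BJ)/def2-SVP puts this step's gas-phase barrier too low: on the same geometries ωB97M-V/def2-TZVP gives 31.3 kcal/mol.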